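We begin with what the forecaster could see, and what it could not. It saw the structures, the bonds that change, the level and the medium. It saw no number of the calculation, so it had no energy and no distance to lean on. Let us put the step on the board: `c1cc(ccc1)CNC(O[C@H](CO[c:1]1[cH:9][cH:4]cc(F)c1)CC)=O.[CH3:5]>>O([C:1]1C=C(F)C=[CH:4][C@@H:9]1[CH3:5])C[C@@H](OC(NCc1ccccc1)=O)CC`. The step is an attack of a small carbon radical on a ring carbon of a six-membered aromatic ring.

We read the drawing slowly. C1 carries the ether oxygen, and C9 is a ring carbon bonded to C1 and C4 with one hydrogen on it. The fluorine sits on the ring carbon opposite C9. In the product C9 carries both its hydrogen and C5, and C1 is drawn with the unpaired electron. C9-C5 is the new bond, and the ring bonds C1-C9 and C9-C4 each drop to a single bond.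

Now the forecaster's thinking. The forecaster judged the methyl radical small, fairly unreactive and nearly neutral in polarity, though methyl is in fact a highly reactive radical that is merely slow to add to benzene rings. The forecaster reasoned that the unpaired electron would spread over the two carbons flanking C9 and the carbon opposite it. It expected the oxygen lone pair at C1 to stabilize that electron and the fluorine lone pair to offer a small further benefit. The forecaster thought these effects would be weak since little spin would have moved into the ring. The forecaster assumed that the ether side chain would add only a slight cost since the chain could turn away. Some dispersion attraction from the large substrate should help a little too. The forecaster concluded that the barrier should come out a little below that of a plain ring. The forecaster pictured C9-C5 at the saddle point as beyond a normal bond but short enough for real orbital overlap.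

We turn to the calculation. For the energies that come next, the measure is gas-phase electronic energy, from the isolated molecules. Behind both geometries and energies stands OrbMol v2, a neural network potential.

The step as a whole comes with a reaction energy of -13.0 kcal/mol between the separate, relaxed molecules of the two sides. How high is the climb? The computation finds a 9.3 kcal/mol barrier. The blind forecast of 7.0 kcal/mol for the barrier ended up 2.3 kcal/mol too low. The barrier comes from one starting conformer.

Next, the geometry around C9, beginning with the ring. We write up a C1-C9 distance of 1.39 Å at the reactant end and a C9-C4 distance of 1.39 Å at the start of the path. Beside them go a C1-C9 distance of 1.42 Å in the transition structure and a C9-C4 distance of 1.42 Å at the saddle. The third pair is a C1-C9 distance of 1.50 Å at the end of the path and a C9-C4 distance of 1.50 Å at the path's end. For the new bond we note C9-C5 at 1.55 Å at the path's end and a C9-C5 distance of 2.15 Å in the transition state. The guess of 2.28 Å for C9-C5 ended up 0.13 Å too long. The potential approximates ωB97M-V in def2-TZVPD. The energy of the separated reactants was raised by four tenths of a kcal/mol, a shift fitted to DFT on like steps.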